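`[N-:1]=[N+:4]=[O:7].C=CCOC(=O)[CH:3]=[CH2:9]`

Five atoms carry the whole change: N1, N4 and O7 of `[N-]=[N+]=O`, plus C3 and C9, the alkene carbons that sit next to the ester carbonyl in `C=CCOC(=O)C=C`. At the saddle point these reacting atoms form a ring of five atoms, and the ester carbonyl is s-cis to the reacting double bond beside it. The full step with labels, for my own reference: `[N-:1]=[N+:4]=[O:7].C=CCOC(=O)[CH:3]=[CH2:9]>>C=CCOC(=O)[C@@H:3]1[O:7][N:4]=[N:1][CH2:9]1`.

Reading the drawn structures. O7 is one end of the three-atom molecule and N1 is the other end, with N4 in the middle. C3 bears the ester group and C9 is the methylene end. O7-C3 forms and N1-C9 forms, so two new bonds close the ring of the product `C=CCOC(=O)[C@H:3]1[CH2:9][N:1]=[N:4][O:7]1`. In the same step C3-C9 drops to a single bond and O7-N4 drops to a single bond. The allyl group on the ester oxygen has a second alkene, and that one is drawn the same on both sides of the arrow, so it stays out of these notes.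

Note on method: the saddle point and the minima on both sides were optimised at B3LYP-D3(BJ)/def2-SVP in the gas phase; every other level below is a single point on those geometries.

How high is the barrier, and how does the number differ from one level to another? Convention before any number: barriers are counted from the separated molecules; unless something else is named they are given in electronic energy, in the gas phase, at B3LYP-D3(BJ)/def2-SVP. At the geometry's own level the calculation finds a barrier of 22.2 kcal/mol in electronic energy above the separated molecules at B3LYP-D3(BJ)/def2-SVP in the gas phase. Product against reactants, the same level has a -5.1 kcal/mol reaction energy in electronic energy between the separate, relaxed molecules of the two sides at B3LYP-D3(BJ)/def2-SVP in the gas phase.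

Now the other levels, one name after another. What comes out on the same geometries? To begin, there is a barrier of 25.0 kcal/mol in electronic energy above the separated molecules at B3LYP/6-31G(d)//B3LYP-D3(BJ)/def2-SVP in the gas phase. As a shift, set against B3LYP-D3(BJ)/def2-SVP, B3LYP/6-31G(d)//B3LYP-D3(BJ)/def2-SVP raises the barrier, counted from the separated molecules, by 2.8 kcal/mol, both in electronic energy in the gas phase. Its reaction side is a -5.4 kcal/mol reaction energy in electronic energy between the separate, relaxed molecules of the two sides at B3LYP/6-31G(d)//B3LYP-D3(BJ)/def2-SVP in the gas phase.

Next in my list stands a barrier of 24.9 kcal/mol in electronic energy above the separated molecules at PBE0-D3(BJ)/def2-TZVP//B3LYP-D3(BJ)/def2-SVP in the gas phase. Here set against B3LYP-D3(BJ)/def2-SVP, PBE0-D3(BJ)/def2-TZVP//B3LYP-D3(BJ)/def2-SVP raises the barrier, counted from the separated molecules, by 2.7 kcal/mol, both in electronic energy in the gas phase. Alongside goes a -7.9 kcal/mol reaction energy in electronic energy between the separate, relaxed molecules of the two sides at PBE0-D3(BJ)/def2-TZVP//B3LYP-D3(BJ)/def2-SVP in the gas phase.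

Then the two levels that are left. One of them has a barrier of 30.6 kcal/mol in electronic energy above the separated molecules at ωB97X-D/def2-TZVP//B3LYP-D3(BJ)/def2-SVP in the gas phase. For it, set against B3LYP-D3(BJ)/def2-SVP, ωB97X-D/def2-TZVP//B3LYP-D3(BJ)/def2-SVP raises the barrier, counted from the separated molecules, by 8.4 kcal/mol, both in electronic energy in the gas phase. It comes with a -4.8 kcal/mol reaction energy in electronic energy between the separate, relaxed molecules of the two sides at ωB97X-D/def2-TZVP//B3LYP-D3(BJ)/def2-SVP in the gas phase.

The remaining one returns a barrier of 28.0 kcal/mol in electronic energy above the separated molecules at ωB97M-V/def2-TZVP//B3LYP-D3(BJ)/def2-SVP in the gas phase. In this case set against B3LYP-D3(BJ)/def2-SVP, ωB97M-V/def2-TZVP//B3LYP-D3(BJ)/def2-SVP raises the barrier, counted from the separated molecules, by 5.8 kcal/mol, both in electronic energy in the gas phase. The product side is computed as a -9.1 kcal/mol reaction energy in electronic energy between the separate, relaxed molecules of the two sides at ωB97M-V/def2-TZVP//B3LYP-D3(BJ)/def2-SVP in the gas phase.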